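`C/[N:8]=[N+:6](\C)[N-:4]c1ccc(Br)cc1.[CH:7]#[CH:1]>>C[N:8]1[N:6](C)[N:4](c2ccc(Br)cc2)[CH:1]=[CH:7]1`

`C/[N:8]=[N+:6](\C)[N-:4]C(=O)C(F)(F)F.[CH:7]#[CH:1]>>C[N:8]1[N:6](C)[N:4](C(=O)C(F)(F)F)[CH:1]=[CH:7]1`

The two reactions shown share their class: either one, taken from left to right as drawn, is a 1,3-dipolar cycloaddition of an azimine to an alkyne.

The two structures differ at one position, the group on N4: the 4-bromophenyl member carries a 4-bromophenyl group there, the trifluoroacetyl member a trifluoroacetyl group. On the left-hand side of each reaction stand two separate molecules. One is an open chain of three nitrogen atoms, N8, N6 and N4, in which N8 is double-bonded to N6, N6 bears a positive formal charge and N4 a negative one. The other is acetylene, with C7 triple-bonded to C1. On the right-hand side stands one molecule, a five-membered ring of N8, N6, N4, C1 and C7. In both members, the new bonds are N8-C7 and N4-C1, and these two close the ring. No pair of atoms bonded on the left-hand side is parted on the right-hand side. N8-N6 drops to a single bond, C7-C1 is a double bond on the right-hand side, and the formal charges on N6 and N4 are gone. On both sides the changed group is bonded directly to N4, an atom whose bonds change: through a ring carbon in the 4-bromophenyl member, through the carbonyl carbon in the trifluoroacetyl member. The bromine atom stands on the ring carbon opposite that point of attachment, and the three fluorine atoms stand on the carbon beyond the carbonyl carbon.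

The same structures, those optimised in the gas phase, are used in both media; either member's reaction energy is a difference between the separate, relaxed molecules of the two sides: right-hand side less left-hand side; the four reaction energies are electronic energies, computed at B3LYP-D3(BJ)/def2-SVP; a difference of 1.0 kcal/mol or less is too close to call; above that, the lower reaction energy is the more negative or less positive one.

The 4-bromophenyl member's reaction energy in the gas phase amounts to -56.7 kcal/mol, the trifluoroacetyl member's to -64.6 kcal/mol; the difference comes to 7.9 kcal/mol, and the lower value belongs to the trifluoroacetyl member.

The reaction energies in a conductor-like polarizable continuum model of acetonitrile are -51.9 kcal/mol (the 4-bromophenyl member) and -56.0 kcal/mol (the trifluoroacetyl member), so that the trifluoroacetyl member lies 4.1 kcal/mol lower.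

Run the trifluoroacetyl member's reaction forwards and the 4-bromophenyl member's backwards, on paper: the energy of that exchange is the trifluoroacetyl member's reaction energy less the 4-bromophenyl member's.

As the medium changes, the 4-bromophenyl member's reaction energy shifts by +4.8 kcal/mol, the trifluoroacetyl member's by +8.6 kcal/mol; the difference reads -7.9 kcal/mol in the gas phase and -4.1 kcal/mol in the conductor-like model of acetonitrile and so changes by 3.8 kcal/mol.

For 570 pairs from 377 reactions of the class, the median sizes are 6.7 kcal/mol for the shift of a reaction energy and 1.4 kcal/mol for the change of a difference; in eight pairs out of ten the change stays at 3.1 kcal/mol or less; ranking is possible in the gas phase for 447 pairs: in the conductor-like model of acetonitrile the ranking comes out the same in 399, opposite in 4, too close to call in 44; that count includes this pair.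

For a pair of the class that was not counted, the difference in the conductor-like model of acetonitrile can be put equal to the one in the gas phase, a rule that is off by 3.1 kcal/mol or less eight times out of ten; of the 447 ranked pairs the ranking survives in 399; one reaction energy alone shifts by 6.7 kcal/mol in the median, at least double the 1.4 kcal/mol of a difference; the counts compare one setting with the other and give no verdict on the continuum model.

This pair: a change of 3.8 kcal/mol in the difference, outside the 3.1 kcal/mol that covers eight pairs in ten; and the trifluoroacetyl member keeps the lower reaction energy from the gas phase to the conductor-like model of acetonitrile.

How often such an estimate holds was counted on some computed cases of the class; for further cases it may hold less often.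

On the same geometries the more reliable ωB97M-V/def2-TZVP gives gas-phase reaction energies of -57.5 kcal/mol for the 4-bromophenyl member and -61.0 kcal/mol for the trifluoroacetyl member. In acetonitrile, by the same solvent shifts as above, they become -52.7 kcal/mol for the 4-bromophenyl member and -52.4 kcal/mol for the trifluoroacetyl member, so there the two reaction energies are too close to rank.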